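The forecaster thought of a ring and a carbonyl group on seeing the structures. The step in question is `CO[c:8]1[cH:5][cH:3]o[cH:4]1.Fc1c(F)c(F)c(C[CH:9]=[O:7])c(F)c1F>>CO[C:8]1=[CH:5][C@H:3]2O[C@@H:4]1[O:7][C@H:9]2Cc1c(F)c(F)c(F)c(F)c1F`.

As drawn, from left to right, this step is a hetero-Diels-Alder reaction of a diene with a heterodienophile.

Partner A is `CO[c:8]1[cH:5][cH:3]o[cH:4]1`, which bears C3, C4, C5 and C8, and partner B is `[O:7]=[CH:9]Cc1c(F)c(F)c(F)c(F)c1F`, which bears O7 and C9.

What does the drawing alone settle, before any energy is asked about? Partner A is a five-membered ring with its oxygen between C3 and C4, and C8 carries the methoxy group. Partner B is an aldehyde: C9 is bonded to O7 and to a methylene group, which carries the pentafluorophenyl ring. Two bonds form, C3-C9 and C4-O7. C5-C8 rises to a double bond, C3-C5 and C8-C4 each drop to a single bond, and C9-O7 drops to a single bond as well. The oxygen of the old ring ends up as a one-atom bridge between C3 and C4.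

What could be said from the structures alone? The forecaster reasoned that the carbonyl group would be strongly polarized. It expected the two new bonds to differ at the transition state. The carbon-carbon bond should be the shorter of the two contacts. The carbon-oxygen contact should stay appreciably longer. The forecaster reasoned that partner A must surrender the stabilization of its ring, that the aldehyde would be essentially unactivated and that two molecules becoming one would carry a large entropic cost. From these costs it inferred a figure for the barrier in free energy. The forecaster judged that the transition state would lie roughly midway along the path.

Each of these claims needs its own test. Is there a saddle point between the two sides at all? The optimised structure has a single imaginary frequency of 517i cm-1. The path has a single stage. At this saddle point the reacting atoms form an endo ring of six atoms.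

How long is the carbon-carbon contact at this point? The saddle point has C3-C9 measuring 1.87 Å at the transition state. The forecast of 2.05 Å for C3-C9 came out 0.18 Å too long.

And the carbon-oxygen contact? Here the structure shows C4-O7 measuring 2.00 Å. The forecast of 2.45 Å for C4-O7 came out 0.45 Å too long.

A length means little until it has a reference. The reference is the finished pair, with C3-C9 measuring 1.58 Å at the product end of the path and C4-O7 measuring 1.44 Å.

Lengths leave open how far each bond has come, and that question needs a scale of its own. For this scale, the charges are IAO charges and the bond orders are of Wiberg's kind, in the IAO basis, at B3LYP-D3(BJ)/def2-SVP. The forming bonds stand at a C3-C9 bond order of 0.61 at the transition state and a C4-O7 bond order of 0.37. Within the old ring the calculation has a C5-C8 bond order of 1.51, a C3-C5 bond order of 1.19 and a C8-C4 bond order of 1.19. The old carbonyl stands at a C9-O7 bond order of 1.34.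

What fraction of the way is that? C3-C9 has covered 65% of the way to its product bond order, and C4-O7 has covered 40% of the way to its product bond order. The two forming bonds have made 52% of their change in bond order on average. As to the look of the saddle point, the blind forecast that the transition state would be central holds: this is a central transition state.

Now the energies, and these need a convention: the level is ωB97M-V/def2-TZVP//B3LYP-D3(BJ)/def2-SVP in the gas phase, the energies are given in free energy (harmonic, 1 atm) and a barrier is counted from the separated molecules, unless something else is named.

What does each partner pay to reach this shape? The electronic distortion energy of partner A at B3LYP-D3(BJ)/def2-SVP in the gas phase, 30.9 kcal/mol, is larger than that of partner B, 23.6 kcal/mol. Set against these costs is an electronic interaction energy of -35.9 kcal/mol between the two distorted partners at the transition state at B3LYP-D3(BJ)/def2-SVP in the gas phase. The 30.9 kcal/mol of electronic energy to distort partner A, the 23.6 kcal/mol of electronic energy to distort partner B and the electronic interaction energy of -35.9 kcal/mol between them add up to the barrier of 18.6 kcal/mol in electronic energy above the separated molecules at B3LYP-D3(BJ)/def2-SVP in the gas phase.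

Which pairing of frontier orbitals has the narrower gap? The gap from the HOMO of partner A to the LUMO of partner B at B3LYP-D3(BJ)/def2-SVP, 4.7 eV, is smaller than the gap from the HOMO of partner B to the LUMO of partner A at B3LYP-D3(BJ)/def2-SVP, 7.6 eV.

Does a surrounding medium alter the electronic barrier? Going from the gas phase to the SMD (solvation model based on density) continuum model of acetonitrile at B3LYP-D3(BJ)/def2-SVP, in electronic energy, raises the barrier, counted from the separated molecules, by 1.5 kcal/mol.

What separates the two sides of the step themselves? Between them the calculation gives a 13.0 kcal/mol reaction energy between the separate, relaxed molecules of the two sides, in free energy (harmonic, 1 atm) at ωB97M-V/def2-TZVP//B3LYP-D3(BJ)/def2-SVP in the gas phase.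

One question remains, and it is the height of the climb in free energy, method by method. Level after level on the same structures (the saddle point and the minima on both sides, from B3LYP-D3(BJ)/def2-SVP), the barrier in free energy (harmonic, 1 atm) above the separated molecules in the gas phase reads 35.3 kcal/mol at B3LYP-D3(BJ)/def2-SVP, 38.3 kcal/mol at M06-2X/6-311+G(d,p), 39.9 kcal/mol at ωB97X-D/6-311+G(d,p), 42.6 kcal/mol at ωB97X-D/def2-TZVP and 39.3 kcal/mol at ωB97M-V/def2-TZVP. The blind forecast of 31.0 kcal/mol for the barrier in free energy (harmonic, 1 atm) above the separated molecules at ωB97M-V/def2-TZVP//B3LYP-D3(BJ)/def2-SVP in the gas phase came out 8.3 kcal/mol too low.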